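`N#C[C:7]([CH:2]=[CH2:4])=[CH2:8].C[C:9](c1ccco1)=[S:3]>>C[C@:9]1(c2ccco2)[CH2:4][CH:2]=[C:7](C#N)[CH2:8][S:3]1`

`O=C[C:7]([CH:2]=[CH2:4])=[CH2:8].C[C:9](c1ccco1)=[S:3]>>C[C@:9]1(c2ccco2)[CH2:4][CH:2]=[C:7](C=O)[CH2:8][S:3]1`

Read from left to right, both reactions drawn here are of one class: each is a hetero-Diels-Alder reaction of a diene with a thiocarbonyl compound.

What stays the same is the partner: the cyano member and the formyl member both use one thiocarbonyl compound, in which C9 carries a methyl group and a furan ring and is double-bonded to the sulfur S3. The other molecule in each reaction is a diene, a chain of four carbons running C8, C7, C2, C4, with a double bond at each end of the chain and a single bond, C2-C7, in the middle.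

The bond work is the same in both reactions. Two bonds form: C4-C9 and C8-S3. No bond is lost outright. C9-S3 drops to a single bond, C7-C8 drops to a single bond, and C4-C2 drops to a single bond, while C2-C7 rises to a double bond.

The one group that changes sits on C7: a cyano group in the cyano member, a formyl group in the formyl member. C7 takes no new bond of its own; it stands next to C8, the carbon that bonds to sulfur, and two atoms along from C4.

Each product is a six-membered ring of S3, C8, C7, C2, C4 and C9. C9 keeps its methyl group and furan ring, and the ring carbon C7 keeps the group of its member.

The zero of both barriers is the separated molecules; each structure is the one optimised at B3LYP-D3(BJ)/def2-SVP, whatever the level of its energy; which barrier is the lower is said only for gaps over 1.0 kcal/mol; the numbers compared are electronic energies in the gas phase.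

At M06-2X/def2-TZVP the barrier is 9.7 kcal/mol for the cyano member and 6.3 kcal/mol for the formyl member, a gap of 3.4 kcal/mol with the formyl member as the lower.

The cyano member comes to a barrier of 10.7 kcal/mol at ωB97M-V/def2-TZVP, the formyl member to one of 7.1 kcal/mol; the gap is 3.6 kcal/mol, and the lower barrier is the formyl member's.

Going from M06-2X/def2-TZVP to ωB97M-V/def2-TZVP, the barrier of the cyano member moves by +1.0 kcal/mol, that of the formyl member by +0.8 kcal/mol: the gap (the formyl member's barrier less the cyano member's) goes from -3.4 kcal/mol to -3.6 kcal/mol and so moves by 0.2 kcal/mol.

Across 99 counted pairs of 135 reactions in this class, a single barrier moves by a median of 0.7 kcal/mol, the gap of a pair by a median of 0.2 kcal/mol, signs left aside; eight of ten gaps stay within 0.3 kcal/mol; where the gap is called at M06-2X/def2-TZVP, in 68 pairs, the order holds at ωB97M-V/def2-TZVP in 63, turns in none and is too close to call in 5; this pair is among those counted.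

Should a further pair of this class come up, the gap at ωB97M-V/def2-TZVP is usually found within 0.3 kcal/mol of the gap at M06-2X/def2-TZVP; a single barrier is another matter: its median move, 0.7 kcal/mol, is at least twice the gap's, 0.2 kcal/mol; these numbers are on the change of level alone, not on how true either level is.

With 0.2 kcal/mol, the move of this pair's gap lies within the allowance of 0.3 kcal/mol; and the order stands: the lower barrier is the formyl member's at M06-2X/def2-TZVP and at ωB97M-V/def2-TZVP.

How often such an estimate holds was counted on some computed cases of the class; for further cases it may hold less often.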